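The forecaster in this case could see the drawn structures, the list of bonds that change, the level and the medium of the question. It could see none of the calculation's numbers: energies, lengths and bond orders were all hidden from it.

The step is `COC(=O)O[C@H]1C[C@@H:6]2[N:5]=[N:2][C@@:3]1(C)[N:4]=[N:9]2>>COC(=O)O[C@H]1C[CH:6]=[N:5][N:2]=[C:3]1C.[N:9]#[N:4]`. The reactant `COC(=O)O[C@H]1C[C@H:6]2[N:9]=[N:4][C@:3]1(C)[N:2]=[N:5]2` is a bicyclic framework with C3 and C6 as its bridgeheads. Three bridges join them: the azo unit of N2 and N5, the azo unit of N4 and N9, and a two-carbon bridge made of a methylene and the carbon that bears the methyl carbonate group. C3 carries a methyl group and C6 a hydrogen. The bonds C3-N4 and N9-C6 break, and N4 and N9 leave as `N#N`. C3-N2 and C6-N5 each rise to a double bond and N4-N9 to a triple bond, while N5-N2 drops to a single bond. What remains is the six-membered ring of `COC(=O)O[C@H]1CC=NN=C1C`, with the methyl carbonate group still in place.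

From these structures the forecaster reasoned that the driving force would be enormous. It thought dinitrogen an exceptionally stable fragment to lose. It expected the remaining ring to gain conjugation as well. The transition state should then sit early on the path. Both breaking bonds should be stretched only modestly beyond a normal single bond at that point. The forecaster argued that the methyl-bearing bridgehead C3 would tolerate partial positive or radical character better than C6. C3-N4 was therefore expected to be the more stretched of the two bonds at the saddle point. The forecaster judged that these features would make the step easy. It settled on a single figure for the barrier and on one length for each breaking bond.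

The energy of the step is the place to begin with the calculation. Barriers are counted from the minimum at the reactant end of the path; unless something else is named they are given in free energy (harmonic, 1 M), in the gas phase, at ωB97M-V/def2-TZVP//B3LYP-D3(BJ)/def2-SVP. The height of the barrier comes in several versions, and the continuum models of the medium are the natural opening. Going from the gas phase to the SMD (solvation model based on density) continuum model of acetonitrile at B3LYP-D3(BJ)/def2-SVP, in electronic energy, moves the barrier, counted from the reactant at its lowest located minimum, by 0.4 kcal/mol, which counts as about the same. Going from the gas phase to the SMD (solvation model based on density) continuum model of toluene at B3LYP-D3(BJ)/def2-SVP, in electronic energy, moves the barrier, counted from the reactant at its lowest located minimum, by 0.2 kcal/mol, which counts as about the same. The comparison across methods comes next. Keeping the structures of the saddle point and of the minima on both sides as B3LYP-D3(BJ)/def2-SVP gave them, the barrier in free energy (harmonic, 1 M) above the minimum at the reactant end of the path in the gas phase is 6.4 kcal/mol at B3LYP-D3(BJ)/def2-SVP, 6.1 kcal/mol at B3LYP/6-31G(d), 6.3 kcal/mol at B3LYP-D3(BJ)/6-31G(d), 9.7 kcal/mol at ωB97X-D/def2-TZVP and 9.4 kcal/mol at ωB97M-V/def2-TZVP. The blind forecast of 18.0 kcal/mol for the barrier in free energy (harmonic, 1 M) above the minimum at the reactant end of the path at ωB97M-V/def2-TZVP//B3LYP-D3(BJ)/def2-SVP in the gas phase was 8.6 kcal/mol too high. For the step as a whole, the calculation arrives at a reaction energy in free energy (harmonic, 1 M) between the minima at the two ends of the path at ωB97M-V/def2-TZVP//B3LYP-D3(BJ)/def2-SVP in the gas phase that comes to -46.6 kcal/mol.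

The geometry of the two breaking bonds comes next. The optimised reactant has C3-N4 at 1.49 Å at the reactant end of the path and N9-C6 at 1.48 Å. At the saddle point the bond to C3 stands as C3-N4 at 1.82 Å at the transition state. The forecast of 2.15 Å for C3-N4 was 0.33 Å too long. The bond to C6 appears there as N9-C6 at 1.79 Å. The forecast of 2.05 Å for N9-C6 was 0.26 Å too long.

The position of the saddle point on the path is read from bond orders, and by bond order is meant the Wiberg bond order in the IAO basis, by charge the IAO charge, at B3LYP-D3(BJ)/def2-SVP. The two breaking bonds appear as C3-N4 with a bond order of 0.55 at the transition state and N9-C6 with a bond order of 0.59. In the ring, the calculation gives C3-N2 with a bond order of 1.25 and C6-N5 with a bond order of 1.27, along with N5-N2 with a bond order of 1.55. The departing pair of nitrogens has N4-N9 with a bond order of 2.34. The path runs in one stage, and along the path C3-N4 and N9-C6 change together. C3-N4 has made 42% of its change in bond order at the transition state, and N9-C6 has made 40% of its change in bond order. At the transition state, C3-N4 and N9-C6 are about equally far along. On average the two breaking bonds stand at 41% of their change in bond order at the transition state. The blind forecast that the transition state would be early does not hold: this is a central transition state.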